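Which bonds have to be made and broken in `c1cc(-c2ccoc2)c[c:3]([N+:6]#[C-:5])c1>>c1cc(-c2ccoc2)c[c:3]([C:5]#[N:6])c1`, and what stands at the reacting atoms on each side?

The step drawn here, read from left to right, is a rearrangement of an isocyanide to a nitrile.

C3-C5 forms and C3-N6 breaks. These two bonds share C3, the one atom that swaps one partner for another. The reactant is a benzene ring with two substituents, and C3 is the ring carbon that bears the reacting group. On the reactant side C3 is bonded to N6, and N6 is triply bonded to C5, the end atom of the group. N6 bears a formal positive charge, C5 bears a formal negative charge, and C5 has no other neighbour. The second substituent is a furan ring, joined through a ring carbon one atom removed from its oxygen. It stands meta to C3, with one ring carbon between the two points of attachment. The product is a benzene ring with a cyano group on C3 and the furan ring in the meta position. On the product side C3 is bonded to C5, and C5 is triply bonded to N6. N6 is now the end atom, with no other neighbour, and neither C5 nor N6 bears a formal charge.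

Electronic energies in the gas phase are used throughout; each reaction energy is taken between the reactant and the product, each at its lowest located minimum; the two levels differ in how the energy is computed, not in the structures: the geometries are those of B3LYP-D3(BJ)/def2-SVP.

The reaction energy of this step is -19.2 kcal/mol at B3LYP-D3(BJ)/def2-SVP, -20.8 kcal/mol at B3LYP-D3(BJ)/def2-TZVP; the shift is -1.6 kcal/mol.

Within the class, over 192 counted steps, the same change of level shifts the reaction energy by -1.6 kcal/mol in the median, by -1.7 kcal/mol to -1.3 kcal/mol in eight of ten; this step, one of those counted, lies inside that span.

With a further step of this class in hand, the class's rule gives that step's reaction energy at B3LYP-D3(BJ)/def2-TZVP as the one at B3LYP-D3(BJ)/def2-SVP less 1.6 kcal/mol, with a margin of 0.3 kcal/mol, as far as that span reaches from the median; the margin tells how well the one level can stand in for the other in this class, not how accurate either is.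

Worked on this step, -19.2 kcal/mol less 1.6 kcal/mol makes -20.8 kcal/mol: the value at B3LYP-D3(BJ)/def2-TZVP, to the tenth.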